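Start with the drawing. The sulfine is `C/[C:6](C(=O)C(F)(F)F)=[S+:7]\[O-:8]`: C6 carries a methyl group and a trifluoroacetyl group and is double-bonded to S7, S7 has a formal plus charge, and O8 on S7 has a formal minus charge. The alkyne is `FC(F)C[C:5]#[CH:1]`: C1 is the open end of the triple bond and carries a hydrogen, while C5 carries a methylene group that leads on to a difluoromethyl end.

The sulfine offers a chain of three atoms, C6, S7 and O8, and the alkyne offers two carbons. Join the two ends of that chain to the two alkyne carbons and a ring of five atoms closes, with S7 and O8 bonded to each other in it. The methyl group and the trifluoroacetyl group stay on C6, which becomes a ring carbon with four single bonds. The alkyne can add in two ways round, and each gives its own ring.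

On the substituted carbon at oxygen path, C6-C1 and O8-C5 form, and the reaction runs `C/[C:6](C(=O)C(F)(F)F)=[S+:7]\[O-:8].FC(F)C[C:5]#[CH:1]>>C[C@@:6]1(C(=O)C(F)(F)F)[S:7][O:8][C:5](CC(F)F)=[CH:1]1`. The substituted carbon at oxygen path: this sulfine has two forms, and this step starts from the one with the larger group on carbon across from the oxygen; its barrier and reaction energy count from that form alone. The product here is `C[C@:6]1(C(=O)C(F)(F)F)[CH:1]=[C:5](CC(F)F)[O:8][S:7]1`: O8 is bonded to the carbon with the side chain, and C1, with its hydrogen, is bonded to C6.

On the substituted carbon at carbon path, C6-C5 and O8-C1 form, and the reaction runs `C/[C:6](C(=O)C(F)(F)F)=[S+:7]\[O-:8].FC(F)C[C:5]#[CH:1]>>C[C@@:6]1(C(=O)C(F)(F)F)[S:7][O:8][CH:1]=[C:5]1CC(F)F`. The substituted carbon at carbon path: this sulfine has two forms, and this step starts from the one with the larger group on carbon across from the oxygen; its barrier and reaction energy count from that form alone. The product here is `C[C@@:6]1(C(=O)C(F)(F)F)[S:7][O:8][CH:1]=[C:5]1CC(F)F`: C6 is bonded to the carbon with the side chain, and O8 is bonded to C1 with its hydrogen.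

Both rings show the same drawn changes: C6-S7 drops to a single bond, and the triple bond between C1 and C5 ends as a double bond. That leaves the open questions. How far have the new bonds come at each transition state? Does either path build them unevenly? Where does the charge stand on the reacting atoms? How high is each barrier, and what goes with the gap between them?

Both paths share a frame. In each transition state the reacting atoms form a ring of five atoms, and the carbonyl group on C6 is s-cis, with its oxygen on the same side of its bond to C6 as the double bond C6-S7. Bond orders are Wiberg bond orders in the IAO basis and charges are IAO charges, at B3LYP-D3(BJ)/def2-SVP. For the timing along the path, the transition state is early in both paths. Side by side, the two paths are about the same in the mean share of their change in bond order that the two forming bonds have made and the charge on C6, all at the transition state.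

The differences lie in the balance of the two new bonds and in the charges on the reacting atoms. Take the balance. The synchronicity at the transition state of the substituted carbon at oxygen path, 0.82, is smaller than that at the transition state of the substituted carbon at carbon path, 0.99. At the transition state of the substituted carbon at carbon path, C6-C5 and O8-C1 are about equally far along.

Next come the alkyne carbons, which end up in different places in the two rings. One transition state has -0.22 e on C1 at the transition state of the substituted carbon at oxygen path and 0.07 e on C5. Its rival has -0.12 e on C1 at the transition state of the substituted carbon at carbon path and -0.06 e on C5. O8 carries a formal minus charge in the drawing of the sulfine. In the computed structures, the charge on O8 at the transition state of the substituted carbon at oxygen path, -0.70 e, is more negative than that at the transition state of the substituted carbon at carbon path, -0.64 e.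

How high does each path go? Unless the sentence names something else, read every energy as electronic energy at ωB97M-V/def2-TZVP on geometries from B3LYP-D3(BJ)/def2-SVP in the gas phase and every barrier as measured from the separated molecules. In the calculation, from the substituted carbon at carbon path to the substituted carbon at oxygen path the barrier in electronic energy above the separated molecules at ωB97M-V/def2-TZVP//B3LYP-D3(BJ)/def2-SVP in the gas phase goes down by 2.7 kcal/mol, from 25.7 kcal/mol to 23.0 kcal/mol. On these barriers, the substituted carbon at oxygen path is favoured over the substituted carbon at carbon path, of the paths computed. Read at the level of the geometries alone, the barrier in electronic energy above the separated molecules at B3LYP-D3(BJ)/def2-SVP in the gas phase on the substituted carbon at carbon path, 15.1 kcal/mol, is higher than that on the substituted carbon at oxygen path, 11.8 kcal/mol. Turning to the products, the reaction energy in electronic energy between the separate, relaxed molecules of the two sides at ωB97M-V/def2-TZVP//B3LYP-D3(BJ)/def2-SVP in the gas phase on the substituted carbon at oxygen path, -52.9 kcal/mol, is lower than that on the substituted carbon at carbon path, -50.4 kcal/mol.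

Does the charge on O8 at the transition state go along with the barrier in this pair?

In this pair the lower barrier in electronic energy above the separated molecules at ωB97M-V/def2-TZVP//B3LYP-D3(BJ)/def2-SVP in the gas phase goes with the more negative charge on O8 at the transition state.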